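The path starts at the reactant end of `C[CH:4]=[N+:6]=[N-:8].CC(C)[C:2]1=[CH:1]CCC1>>CC(C)[C@@:2]12CCC[C@@H:1]1[N:8]=[N:6][C@H:4]2C`. As drawn, from left to right, this step is a 1,3-dipolar cycloaddition of a diazo compound to an alkene.

The left side shows two partners. In the first, a chain of C4, N6 and N8, the atom C4 carries a methyl group and one hydrogen, N6 bears the formal positive charge, and the terminal N8 bears the formal negative charge. The second partner is a ring of five carbon atoms with a double bond between C1 and C2; C2 carries an isopropyl group and C1 carries one hydrogen. The drawing fixes what has to change. C4-C2 forms, and N8-C1 forms. C4-N6 drops to a single bond, and C2-C1 drops to a single bond. N6-N8 is drawn double on both sides. On the right, the atoms C4, N6, N8, C1 and C2 make up a new ring of five atoms, which shares C2-C1 with the carbon ring. There N6 and N8 carry no formal charge, and C1, C2 and C4 are drawn with a defined configuration. The drawing leaves open the height of the barrier, the place of the transition state and the order in which the new bonds change.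

Throughout, the level is B3LYP-D3(BJ)/def2-SVP in the gas phase, the energies are given in electronic energy and a barrier is counted from the complex of the two partners, unless something else is named. Here bond orders are Wiberg bond orders in the IAO basis.

The atoms to look at along the path are C4 and C2, and N8 and C1. 24% into the stretch of the path in which the bonds change, the electronic energy at B3LYP-D3(BJ)/def2-SVP in the gas phase stands at 16.8 kcal/mol above the complex of the two partners; C4-C2 is 2.46 Å long (bond order 0.17), N8-C1 is 2.37 Å long (0.16).

Where does the transition state lie? The transition state is reached at 39% of the stretch of the path in which the bonds change.

How high is the barrier? The calculation finds a barrier that comes to 19.1 kcal/mol above the complex of the two partners, in electronic energy at B3LYP-D3(BJ)/def2-SVP in the gas phase. Beside it stands a barrier that comes to 21.5 kcal/mol above the complex of the two partners, in electronic energy at ωB97M-V/def2-TZVP//B3LYP-D3(BJ)/def2-SVP in the gas phase.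

How far have the forming bonds come at this saddle point? At the transition state the two forming bonds stand, on average, at 34% of their change in bond order; under 40% counts as early and over 60% as late, so it is early; the per cent of the stretch measures something else, the place on the way.

Which of C4-C2 and N8-C1 has come further there? At the transition state, C4-C2 and N8-C1 are about equally far along.

Do C4-C2 and N8-C1 change together or one after the other? Along the path C4-C2 and N8-C1 change together.

Where does each of them reach the middle of its change? C4-C2 reaches half of its change at 49% of the stretch of the path in which the bonds change, and N8-C1 reaches half of its change at 52% of that stretch. Along the path the bonds change in one stage.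

On the other side of the saddle point, attention returns to C4 and C2, and to N8 and C1. 77% into the stretch of the path in which the bonds change, the electronic energy at B3LYP-D3(BJ)/def2-SVP in the gas phase stands at 0.6 kcal/mol above the complex of the two partners; C4-C2 is 1.88 Å long (bond order 0.80), N8-C1 is 1.84 Å long (0.76). From the point at 77% of that stretch the energy has 26.0 kcal/mol yet to fall to the minimum at the product end of the path. The step has a reaction energy that comes to -25.4 kcal/mol between the minima at the two ends of the path, in electronic energy at B3LYP-D3(BJ)/def2-SVP in the gas phase. On the same geometries the more reliable ωB97M-V/def2-TZVP gives this step a reaction energy of -33.3 kcal/mol.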